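Let us stand at the reactant end of the path and simply look at what is drawn. The reactant is `[H]/N=C1\O[C@H](C)[C@@H:1]1[NH2:4]`. It is a ring of four atoms: an oxygen, a carbon that carries a methyl group, the carbon C1, and a carbon that bears an exocyclic imine. C1 holds two things that matter to us, the hydrogen H1 and the amino nitrogen N4. The product is `C[C@H]1OC(=N)[C-:1]1[NH3+:4]`. The ring, the methyl group and the imine are drawn as they were. What differs is where H1 sits. It has left C1, which now carries a formal negative charge, and it is bonded to N4, which is now an ammonium nitrogen with a formal positive charge.

So the list of bonds is brief. C1-H1 breaks. N4-H1 forms. C1 and N4 are themselves neighbours, so the hydrogen moves from one atom to the atom next door, and the three reacting atoms C1, N4 and H1 make up a ring of three at the transition state.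

We write our questions on the board. How high is the climb for this shift? Where on the path does the transition state lie? Does the path run in one piece or does it pause somewhere? And how do the two bonds to H1 stand at the points we pick out?

Two conventions, and then we walk. For the bonds, by bond order is meant the Wiberg bond order in the IAO basis. For the energies, what follows is electronic energy at B3LYP-D3(BJ)/def2-SVP in the gas phase wherever nothing else is named, with each barrier counted from the minimum at the reactant end of the path.

On the overall form, the path runs in one stage.

Now we put a finger on H1 near the start of the stretch and ask how long its two contacts are and what the energy is. The calculation gives us a point there: 13% into the stretch of the path in which the bonds change, the electronic energy at B3LYP-D3(BJ)/def2-SVP in the gas phase stands at 50.2 kcal/mol above the minimum at the reactant end of the path; N4-H1 is 1.49 Å long (bond order 0.08), C1-H1 is 1.15 Å long (0.81).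

We keep the finger on H1 and move on toward the middle of the stretch, watching the same two distances and the same two bond orders. According to the calculation, 52% into that stretch the energy stands at 74.5 kcal/mol; N4-H1 is 1.19 Å long (bond order 0.45), C1-H1 is 1.36 Å long (0.40).

How are the two changes placed along the stretch? The calculation finds that C1-H1 is half changed at 47% of the stretch of the path in which the bonds change, and that N4-H1 is half changed at 52% of that stretch.

Where is the top? In the calculation, the transition state lies at 57% of that stretch, and judged by how far the bond changes have come, the transition state is late.

That leaves the height of the climb, the question we wrote down at the start. For the path itself the calculation gives a barrier of 74.8 kcal/mol in electronic energy above the minimum at the reactant end of the path at B3LYP-D3(BJ)/def2-SVP in the gas phase. On the same geometries, the second method gives a barrier of 74.6 kcal/mol in electronic energy above the minimum at the reactant end of the path at ωB97M-V/def2-TZVP//B3LYP-D3(BJ)/def2-SVP in the gas phase.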